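`C[N:9]=[C:1]=Nc1ccccc1Cl.C[C:2](=[O:4])[OH:6]`

The bonds to be made are N9-H6 and C1-O4, and the bond to be broken is O6-H6, in this reaction: `C[N:9]=[C:1]=Nc1ccccc1Cl.C[C:2](=[O:4])[OH:6]>>C[NH:9]/[C:1](=N/c1ccccc1Cl)[O:4][C:2](C)=[O:6]`. As drawn, from left to right, this step is an addition of a carboxylic acid to a carbodiimide over a ring of six, giving the O-acylisourea. The left side holds two molecules. One is the carbodiimide, whose central carbon C1 carries double bonds to two nitrogens. One of these nitrogens, N9, bears a methyl group. The other bears a phenyl ring with a chlorine on the ring carbon next to the point of attachment. The partner is acetic acid, in which C2 is the carboxyl carbon with a methyl group, O4 is the carbonyl oxygen and O6 is the hydroxyl oxygen, with the acid hydrogen H6 on O6. The right side holds a single molecule, made up of every atom of the two on the left. The ring named in the class runs through H6, O6, C2, O4, C1 and N9. The O6-H6 bond is lost and the N9-H6 bond is new, which gives N9 a hydrogen beside its methyl group. N9-C1 drops to a single bond. The new C1-O4 bond ties O4 to the central carbon, and O4-C2 drops to a single bond, making O4 the link between the two former molecules. O6 has given up its hydrogen and is the carbonyl oxygen of the product's acetyl group, as C2-O6 rises to a double bond. In this class two molecules become one; everything here is at B3LYP-D3(BJ)/def2-SVP in the gas phase, the geometries and harmonic frequencies too; both reaction energies are taken between the separate, relaxed molecules of the two sides, the reactant side's energy being taken off the product side's; each species counts as an ideal gas at 1 atm, 298.15 K. This step's reaction energy: -22.7 kcal/mol in electronic energy, -5.4 kcal/mol in free energy; the correction is +17.3 kcal/mol. The entropy term alone comes to +15.2 kcal/mol: the product is one molecule where two moved and turned freely, and that motion is now vibration; beside the entropy term stands +2.1 kcal/mol of zero-point energy and thermal enthalpy. Whatever the class, over 22,021 computed steps in which two molecules become one, the largest with 28 non-hydrogen atoms, the median of the corrections is +18.1 kcal/mol and four in five fall between +16.1 kcal/mol and +19.7 kcal/mol; so a step of no known class is estimated by its electronic reaction energy plus 18.1 kcal/mol, with 2.0 kcal/mol as the margin. That margin comes from the classes counted, most of them cycloadditions, and does not hold for every class: many steps that join two molecules add only about 15 kcal/mol. In this one class 49 steps are counted: median correction +15.1 kcal/mol, four fifths of them between +14.5 kcal/mol and +16.5 kcal/mol; this step lies over that range. The class's rule gives a further step's reaction energy in free energy as its electronic reaction energy plus 15.1 kcal/mol, give or take 1.4 kcal/mol, that range's farthest reach from its median; what the margin covers is the correction's spread, not the error of a reaction energy. On this step, by the count of molecules alone, -22.7 kcal/mol plus 18.1 kcal/mol gives -4.6 kcal/mol, 0.8 kcal/mol from the computed -5.4 kcal/mol: inside the count's margin of 2.0 kcal/mol. The class's rule, worked likewise: -22.7 kcal/mol plus 15.1 kcal/mol gives -7.6 kcal/mol, 2.2 kcal/mol from the computed -5.4 kcal/mol, outside the class's margin of 1.4 kcal/mol; of the two the rule by the count of molecules lands nearer.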